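What does the step `C1CC1[N+:3](=[CH2:8])[O-:2].C/[CH:5]=[N:7]/C>>C[C@H:5]1[CH2:8][N:3](C2CC2)[O:2][N:7]1C` join to what, and what stands at each reacting atom?

In the nitrone `[CH2:8]=[N+:3]([O-:2])C1CC1`, C8 is a methylene end with two hydrogens, doubly bonded to N3; N3 carries the formal positive charge and a cyclopropyl ring, and O2, singly bonded to N3, carries the formal negative charge. In the imine `C/[CH:5]=[N:7]/C`, C5 bears a methyl group and one hydrogen, and the doubly bonded N7 bears a methyl group.

As drawn, from left to right, this step is a 1,3-dipolar cycloaddition of a nitrone to an imine. This way round is one of two ways in which these two partners could add; calculation alone does not settle which way such partners take in an experiment.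

The product `C[C@H:5]1[CH2:8][N:3](C2CC2)[O:2][N:7]1C` is one neutral molecule with a saturated ring of five atoms, running C5, C8, N3, O2, N7. Two bonds form: C8-C5 joins the methylene end of the nitrone to the imine carbon, and O2-N7 joins the nitrone oxygen to the imine nitrogen. C8-N3 drops to a single bond, and C5-N7 drops to a single bond. The formal charges on N3 and O2 are gone. C5 now holds four different neighbours, its methyl group, its hydrogen, C8 and N7, and the product is drawn with one configuration at that carbon.

Only the level of the energy changes: the geometries are those of B3LYP-D3(BJ)/def2-SVP; reaction energies are differences between the separate, relaxed molecules of the two sides; the energies are electronic, in the gas phase. This step's reaction energy reads 3.3 kcal/mol at B3LYP-D3(BJ)/def2-SVP and 9.1 kcal/mol at B3LYP-D3(BJ)/def2-TZVP: the reaction energy shifts by +5.8 kcal/mol. For this class (73 counted steps), the same change of level shifts the reaction energy by +7.7 kcal/mol in the median, by +6.9 kcal/mol to +9.6 kcal/mol in eight of ten; this step, not one of those counted, lies under that span. Given a further step of the class, add 7.7 kcal/mol to its reaction energy at B3LYP-D3(BJ)/def2-SVP to estimate the one at B3LYP-D3(BJ)/def2-TZVP, usually to within 1.9 kcal/mol, that span's farthest reach from its median; the margin tells how well the one level can stand in for the other in this class, not how accurate either is. Applied to this step, the rule turns 3.3 kcal/mol into 11.0 kcal/mol (plus 7.7 kcal/mol); at B3LYP-D3(BJ)/def2-TZVP the calculation gives 9.1 kcal/mol, a gap of 1.9 kcal/mol, inside the margin; a step beyond the span's end nearer the median can still lie inside the margin, which is the span's longer side.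

How often such an estimate holds was counted on some computed cases of the class; for further cases it may hold less often.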